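What the forecaster could see was the structures, the bonds that change, the level, the medium and the question asked; what it could not see was any number from the calculation. The step under discussion is `C[N-:8][N+:3]#[C:9]C(F)(F)F.COC(=O)C[C:5](C)=[CH2:7]>>COC(=O)C[C@@:5]1(C)[C:9](C(F)(F)F)=[N:3][N:8](C)[CH2:7]1`. The step drawn here, read from left to right, is a 1,3-dipolar cycloaddition of a nitrile imine to an alkene. Partner A is `C[N-:8][N+:3]#[C:9]C(F)(F)F`, which bears N3, N8 and C9, and partner B is `[CH2:7]=[C:5](C)CC(=O)OC`, which bears C5 and C7.

The structures alone settle the connectivity. In partner A, N3 is triple-bonded to C9, N8 carries the formal negative charge and a methyl group, and C9 carries the trifluoromethyl group. In partner B, C7 is the terminal methylene end of the double bond, and C5 bears a methyl group and the methylene next to the ester group. Two bonds form, C9-C5 and N8-C7, and C5-C7 drops to a single bond. The product holds a five-membered ring made of C5, C9, N3, N8 and C7, with a double bond between C9 and N3.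

The forecaster reasoned that the trifluoromethyl group would make partner A the electrophile, and that partner B would act as the mildly electron-rich side. It reasoned that C7 would be the nucleophilic end of the alkene and that C9 would be the electrophilic end of the dipole. The forecaster argued that sending C9 to C5 would run against that polarity match. It also expected the trifluoromethyl group to come close to the two substituents on C5. The forecaster concluded that the barrier should lie somewhat above that of a well-matched case. C9-C5 was expected to be the more advanced of the two forming bonds. The forecaster reasoned that the substituents at C5 would restrain that bond and bring the two lengths close to one another. The forecaster concluded that the transition state would lie early on the path.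

The calculation now speaks to each of these points in turn. Here the level is ωB97M-V/def2-TZVP//B3LYP-D3(BJ)/def2-SVP in the gas phase, energies are told in electronic energy and a barrier is measured from the separated molecules, save where something else is named. On the geometries optimised at B3LYP-D3(BJ)/def2-SVP, the saddle point's and those of the minima on both sides, the barrier in electronic energy above the separated molecules in the gas phase comes to 4.7 kcal/mol at M06-2X/6-311+G(d,p), 5.6 kcal/mol at PBE0-D3(BJ)/def2-TZVP, 8.9 kcal/mol at ωB97X-D/def2-TZVP and 6.3 kcal/mol at ωB97M-V/def2-TZVP. The blind forecast of 15.0 kcal/mol for the barrier in electronic energy above the separated molecules at ωB97M-V/def2-TZVP//B3LYP-D3(BJ)/def2-SVP in the gas phase came out 8.7 kcal/mol too high. For the step as a whole, the calculation returns a -74.3 kcal/mol reaction energy in electronic energy between the separate, relaxed molecules of the two sides at ωB97M-V/def2-TZVP//B3LYP-D3(BJ)/def2-SVP in the gas phase. Turning to the two partners at the transition state, the electronic distortion energy of partner B at B3LYP-D3(BJ)/def2-SVP in the gas phase, 6.9 kcal/mol, is smaller than that of partner A, 12.1 kcal/mol. Against this stands an electronic interaction energy of -19.6 kcal/mol between the two distorted partners at the transition state at B3LYP-D3(BJ)/def2-SVP in the gas phase.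

The geometry of the saddle point comes next. The optimised structure has a C9-C5 distance of 2.38 Å at the transition state. The forecast of 2.30 Å for C9-C5 came out 0.08 Å too short, which counts as a hit. At the nitrogen terminus, the saddle point shows an N8-C7 distance of 2.37 Å. The forecast of 2.40 Å for N8-C7 came out 0.03 Å too long, which counts as a hit. For comparison, the ring as closed has a C9-C5 distance of 1.53 Å at the product end of the path and an N8-C7 distance of 1.47 Å.

Distances alone leave open how far the bonding has gone. Charges are IAO charges and bond orders are Wiberg bond orders in the IAO basis, at B3LYP-D3(BJ)/def2-SVP. The saddle point carries a C9-C5 bond order of 0.23 at the transition state and an N8-C7 bond order of 0.23. The bonds already present in the partners show a C9-N3 bond order of 2.00, a C5-C7 bond order of 1.65 and an N8-N3 bond order of 1.52. The path has a single stage, and along the path C9-C5 and N8-C7 change together. At the transition state, N8-C7 and C9-C5 are about equally far along. On average the two forming bonds stand at 24% of their change in bond order at the transition state. The blind forecast that the transition state would be early holds: the saddle point is early.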